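What the forecaster had: the two structures, the bonds that change, the level and the medium. What it lacked: every number of the calculation.

The step as drawn is `[H]/N=[CH:8]\[NH:2]CO.C=[CH2:5]>>OC[NH2:2].[H]/N=[CH:8]\[CH:5]=C`. Partner A is `C=[CH2:5]`, which bears H5 and C5, and partner B is `[H]/N=[CH:8]\[NH:2]CO`, which bears N2 and C8. C5 is one of the two carbons of the double bond in partner A, and H5 sits on it. In partner B, N2 carries the hydroxymethyl group and is bonded to C8, and C8 also carries the imine nitrogen. In this step C8-C5 forms and N2-H5 forms, while H5-C5 breaks and N2-C8 breaks. The reacting atoms form a ring of four atoms. In the products, C5 keeps its double bond and now carries C8, and C8 keeps its double bond to the imine nitrogen. N2 keeps the hydroxymethyl group and now carries the former H5.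

The forecaster reasoned that this ring would be poorly suited to concerted bonding. It thought the hydrogen would have to pass between carbon and nitrogen while the carbon-carbon bond was still incomplete. The forecaster judged that the orbitals would overlap poorly. It expected limited help from the groups on the reacting atoms. It thought the lone pair on N2 could assist in accepting the hydrogen. The forecaster reasoned that the small ring and the stretched carbon-hydrogen bond would both cost energy, and that these costs would set the barrier. It reasoned that the bonds lost and the bonds gained would roughly balance, and that this balance would make the transition state central. It expected both breaking bonds to be stretched at the transition state.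

Now the calculation. For the energies, the level is ωB97M-V/def2-TZVP//B3LYP-D3(BJ)/def2-SVP in the gas phase and the energies are given in electronic energy, unless something else is named; a barrier is counted from the separated molecules. Between the two sides of the step the calculation has a reaction energy in electronic energy between the separate, relaxed molecules of the two sides at ωB97M-V/def2-TZVP//B3LYP-D3(BJ)/def2-SVP in the gas phase that comes to 2.3 kcal/mol. Frontier orbitals next: the gap from the HOMO of partner B to the LUMO of partner A at B3LYP-D3(BJ)/def2-SVP, 6.9 eV, is smaller than the gap from the HOMO of partner A to the LUMO of partner B at B3LYP-D3(BJ)/def2-SVP, 8.1 eV. Then the cost of bending each partner and what the bent partners give back: the 52.1 kcal/mol of electronic energy to distort partner A, the 28.0 kcal/mol of electronic energy to distort partner B and the electronic interaction energy of -1.5 kcal/mol between them add up to the barrier of 78.6 kcal/mol in electronic energy above the separated molecules at B3LYP-D3(BJ)/def2-SVP in the gas phase.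

Now the barrier itself. The calculation gives a barrier in electronic energy above the separated molecules at ωB97M-V/def2-TZVP//B3LYP-D3(BJ)/def2-SVP in the gas phase that comes to 84.1 kcal/mol. The blind forecast of 62.0 kcal/mol for the barrier in electronic energy above the separated molecules at ωB97M-V/def2-TZVP//B3LYP-D3(BJ)/def2-SVP in the gas phase lies 22.1 kcal/mol under the calculated value.

On to the geometry. Take the breaking carbon-hydrogen bond: the optimised structures give H5-C5 measuring 1.09 Å at the reactant end of the path and H5-C5 measuring 1.60 Å at the transition state. The forecast of 1.40 Å for H5-C5 is 0.20 Å shorter than the calculated value. The breaking carbon-nitrogen bond comes with N2-C8 measuring 1.38 Å at the reactant end of the path and N2-C8 measuring 1.57 Å at the transition state. On this bond, the forecast of 1.90 Å for N2-C8 is 0.33 Å longer than the calculated value. The new C8-C5 bond shows C8-C5 measuring 2.07 Å and C8-C5 measuring 1.47 Å at the product end of the path. The new N2-H5 bond shows N2-H5 measuring 1.17 Å at the transition state and N2-H5 measuring 1.02 Å at the product end of the path.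

How far have the four bonds come? Here, by bond order is meant the Wiberg bond order in the IAO basis, by charge the IAO charge, at B3LYP-D3(BJ)/def2-SVP. The bond order of N2-H5 at the transition state, 0.57, is larger than that of C8-C5, 0.41. The bond order of N2-C8 at the transition state, 0.80, is larger than that of H5-C5, 0.25. The atoms around the moving hydrogen carry charges too: C5 has a charge of -0.28 e on C5 at the reactant end of the path and a charge of -0.39 e on C5 at the transition state. For the hydrogen itself the values are a charge of 0.15 e on H5 at the reactant end of the path and a charge of 0.28 e on H5 at the transition state. In terms of progress, H5-C5 stands at 73% of its change in bond order, and N2-C8 stands at 31% of its change in bond order. Of the forming pair, N2-H5 stands at 61% of its change in bond order, and C8-C5 stands at 38% of its change in bond order. Over the whole ring, the four forming and breaking bonds have made 51% of their change in bond order on average, with a synchronicity of 0.78 at the transition state. In the calculation, the path has a single stage. As for where the saddle point stands on that path, the blind forecast that the transition state would be central holds: the transition state is central.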